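Which groups sit on the reacting atoms? The drawing is the one thing to trust here: `C[C:9](C)=[CH:1][C:8](C(F)(F)F)=[O:7].CCS[CH:3]=[CH2:2]>>CCS[C@H:3]1[O:7][C:8](C(F)(F)F)=[CH:1][C:9](C)(C)[CH2:2]1`. In `C[C:9](C)=[CH:1][C:8](=[O:7])C(F)(F)F`, C9 carries two methyl groups, C8 carries O7 and the trifluoromethyl group, and C1 lies between C8 and C9. In `[CH2:2]=[CH:3]SCC`, C3 carries the ethylthio sulfur and C2 is a methylene end. Two bonds form, C9-C2 and O7-C3. As drawn, C1-C8 rises to a double bond, while C9-C1, C8-O7 and C2-C3 each drop to a single bond. The drawn product is a six-membered ring holding one oxygen.

The step drawn here, read from left to right, is a hetero-Diels-Alder reaction of a heterodiene with an alkene.

The forecaster reasoned that the sulfur on C3 would push density onto C2, and it reasoned that the trifluoromethyl group on C8 would make C9 electrophilic. It expected C2 to attack C9 first. So C9-C2 should change before O7-C3. The forecaster reasoned that the second bond would close in the same descent, so the path should run in one stage. The forecaster thought that the two methyl groups on C9 would push the barrier up, while the trifluoromethyl group should keep it in check. The forecaster judged that the transition state would be central because C9-C2 should be advanced by then.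

Now to the calculation. Unless the sentence names something else, read every energy as electronic energy at B3LYP-D3(BJ)/def2-SVP in the gas phase and every barrier as measured from the complex of the two partners. This step's numbers are for its exo transition state. By bond order is meant the Wiberg bond order in the IAO basis.

How far apart do C9 and C2, and O7 and C3, stand near the start of the stretch? The point at 2% of the stretch of the path in which the bonds change has an electronic energy at B3LYP-D3(BJ)/def2-SVP in the gas phase of 11.3 kcal/mol above the complex of the two partners, with 2.59 Å for C9-C2 (bond order 0.07), 2.68 Å for O7-C3 (0.03).

Does C9-C2 really change ahead of O7-C3? The blind forecast that C9-C2 would change before O7-C3 along the path holds: along the path C9-C2 changes before O7-C3. C9-C2 has made half of its change by 38% of the stretch of the path in which the bonds change, and O7-C3 has made half of its change by 67% of that stretch.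

And do these two bonds change in one sweep, or in separate stages? The blind forecast that the path would run in one stage holds: along the path the bonds change in one stage.

Where on the path does the transition state lie? The transition state is reached at 38% of the stretch of the path in which the bonds change. At that saddle point, at the transition state, C9-C2 is further along than O7-C3. On its position, the blind forecast that the transition state would be central does not hold: early or late is judged here by the bond orders: on average the two forming bonds have come 35% of their way at the transition state (early under 40%, late over 60%), which makes it early; the place on the way, in per cent of the stretch, is a second measure.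

How high is that pass? The calculation gives a barrier that comes to 23.6 kcal/mol above the complex of the two partners, in electronic energy at ωB97M-V/def2-TZVP//B3LYP-D3(BJ)/def2-SVP in the gas phase. The path's own profile has a barrier that comes to 20.7 kcal/mol above the complex of the two partners, in electronic energy at B3LYP-D3(BJ)/def2-SVP in the gas phase. The blind forecast of 14.0 kcal/mol for the barrier in electronic energy above the complex of the two partners at B3LYP-D3(BJ)/def2-SVP in the gas phase came out 6.7 kcal/mol too low.

What has become of C9-C2 and O7-C3 further down the path? The point at 76% of the stretch of the path in which the bonds change has an electronic energy at B3LYP-D3(BJ)/def2-SVP in the gas phase of 6.6 kcal/mol above the complex of the two partners, with 1.59 Å for C9-C2 (bond order 0.92), 1.92 Å for O7-C3 (0.57).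

The path goes on beyond the point at 76% of that stretch: the energy there is still 27.2 kcal/mol above the minimum at the product end of the path. For the step as a whole there is a reaction energy of -20.6 kcal/mol between the minima at the two ends of the path, in electronic energy at B3LYP-D3(BJ)/def2-SVP in the gas phase.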